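`[C-:1]#[O+:9].[H]/N=[C:2]1/C(C)N[N:7]1C`

Two bonds have to be made here, C1-C2 and N7-C1, and one has to go: N7-C2 breaks. C1 is the carbon of carbon monoxide, `[C-:1]#[O+:9]`, and it carries O9 with it. The other molecule is `[H]/N=[C:2]1/C(C)N[N:7]1C`, a four-membered ring in which C2, the carbon that bears the imine nitrogen, is bonded directly to N7, the ring nitrogen that bears a methyl group. Written out, the step is `[C-:1]#[O+:9].[H]/N=[C:2]1/C(C)N[N:7]1C>>[H]/N=[C:2]1/C(C)N[N:7](C)[C:1]1=[O:9]`. C1 ends up bonded to both C2 and N7, so the carbon slips in between two atoms that were neighbours, and the product `[H]/N=C1\C(=O)N(C)NC1C` is a five-membered ring with a new carbonyl group next to the imine carbon. The methyl-bearing carbon and the second ring nitrogen keep the bonds they had.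

At the saddle point C1, C2 and N7 make up a three-membered ring of reacting atoms, while O9 stands outside it on C1. That saddle point, and the minima on both sides of it, were optimised at B3LYP-D3(BJ)/def2-SVP in the gas phase; each further level is a single point on those same geometries.

As someone who reads such results before planning a route, I have two questions. How high is the barrier for pushing carbon monoxide into this ring bond? And by how much does the answer depend on the level named beside it?

A word on bookkeeping comes before any energy: what follows is electronic energy at B3LYP-D3(BJ)/def2-SVP in the gas phase wherever nothing else is named, with each barrier counted from the separated molecules.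

The shifts come ahead of the barriers, starting with the same basis set. In electronic energy in the gas phase, the change from B3LYP-D3(BJ)/def2-SVP to B3LYP/def2-SVP//B3LYP-D3(BJ)/def2-SVP raises the barrier, counted from the separated molecules, by 3.9 kcal/mol. Next come the two levels with the other basis set. In electronic energy in the gas phase, the change from B3LYP-D3(BJ)/def2-SVP to M06-2X/def2-TZVP//B3LYP-D3(BJ)/def2-SVP raises the barrier, counted from the separated molecules, by 8.3 kcal/mol. In electronic energy in the gas phase, the change from B3LYP-D3(BJ)/def2-SVP to ωB97M-V/def2-TZVP//B3LYP-D3(BJ)/def2-SVP raises the barrier, counted from the separated molecules, by 9.5 kcal/mol.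

Now the barriers themselves, in the same order of levels: on the geometries optimised at B3LYP-D3(BJ)/def2-SVP, the saddle point's and those of the minima on both sides, the barrier in electronic energy above the separated molecules in the gas phase comes to 50.9 kcal/mol at B3LYP-D3(BJ)/def2-SVP, 54.8 kcal/mol at B3LYP/def2-SVP, 59.3 kcal/mol at M06-2X/def2-TZVP and 60.4 kcal/mol at ωB97M-V/def2-TZVP.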